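Bonds to keep track of, by label, in this step: `C[C@H:5]1[CH:9]=[C:1](C(F)F)[CH2:3][N:6]=[N:7]1>>C/[CH:5]=[CH:9]\[C:1](C(F)F)=[CH2:3].[N:6]#[N:7]`. C5-N7 breaks and C3-N6 breaks. C5-C9 rises to a double bond, and C1-C3 rises to a double bond too. C9-C1 drops to a single bond. N6-N7 rises to a triple bond, and that pair of atoms leaves as dinitrogen.

Now the drawn reactant: a six-membered ring with two neighbouring nitrogens. The methyl group stands on C5, the difluoromethyl group stands on C1, and C3 is the ring methylene. On the product side the carbon chain runs C3, C1, C9, C5, with both groups on the same atoms as in the ring.

The step drawn here, read from left to right, is a retro-Diels-Alder loss of dinitrogen from a 3,6-dihydropyridazine to a diene.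

Note to self on where the structures come from: the saddle point and the minima on both sides were optimised at B3LYP-D3(BJ)/def2-SVP in gas phase. Every other level here is a single point on those structures.

Open questions. How high is the saddle point above the reactant at the geometry's own level? What is the reaction energy there? And what does each of the other levels give for those two numbers?

For everything below, energies are given in electronic energy at B3LYP-D3(BJ)/def2-SVP in the gas phase, unless something else is named, and a barrier is counted from the reactant at its lowest located minimum.

Starting at the geometry's own level, the step has a barrier of 13.6 kcal/mol in electronic energy above the reactant at its lowest located minimum at B3LYP-D3(BJ)/def2-SVP in the gas phase. For the step as a whole, the calculation has a reaction energy in electronic energy between the separate, relaxed molecules of the two sides at B3LYP-D3(BJ)/def2-SVP in the gas phase that comes to -27.8 kcal/mol.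

Next, the two levels whose names start like the geometry's own. The first of this pair gives a barrier of 13.2 kcal/mol in electronic energy above the reactant at its lowest located minimum at B3LYP/6-31G(d)//B3LYP-D3(BJ)/def2-SVP in the gas phase. Its number for the whole step is a reaction energy in electronic energy between the separate, relaxed molecules of the two sides at B3LYP/6-31G(d)//B3LYP-D3(BJ)/def2-SVP in the gas phase that comes to -30.4 kcal/mol. In electronic energy in the gas phase, the change from B3LYP-D3(BJ)/def2-SVP to B3LYP/6-31G(d)//B3LYP-D3(BJ)/def2-SVP moves the barrier, counted from the reactant at its lowest located minimum, by 0.4 kcal/mol, which counts as about the same.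

The second of the pair gives a barrier of 12.0 kcal/mol in electronic energy above the reactant at its lowest located minimum at B3LYP-D3(BJ)/def2-TZVP//B3LYP-D3(BJ)/def2-SVP in the gas phase. For the ring going over to diene and dinitrogen, this single point has a reaction energy in electronic energy between the separate, relaxed molecules of the two sides at B3LYP-D3(BJ)/def2-TZVP//B3LYP-D3(BJ)/def2-SVP in the gas phase that comes to -33.0 kcal/mol. In electronic energy in the gas phase, the change from B3LYP-D3(BJ)/def2-SVP to B3LYP-D3(BJ)/def2-TZVP//B3LYP-D3(BJ)/def2-SVP lowers the barrier, counted from the reactant at its lowest located minimum, by 1.6 kcal/mol.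

Now the three levels under other names, on the same structures. The calculation opens this group with a barrier of 16.1 kcal/mol in electronic energy above the reactant at its lowest located minimum at M06-2X/6-311+G(d,p)//B3LYP-D3(BJ)/def2-SVP in the gas phase. Beside it stands a reaction energy in electronic energy between the separate, relaxed molecules of the two sides at M06-2X/6-311+G(d,p)//B3LYP-D3(BJ)/def2-SVP in the gas phase that comes to -31.6 kcal/mol. In electronic energy in the gas phase, the change from B3LYP-D3(BJ)/def2-SVP to M06-2X/6-311+G(d,p)//B3LYP-D3(BJ)/def2-SVP raises the barrier, counted from the reactant at its lowest located minimum, by 2.5 kcal/mol.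

The next single point has a barrier of 17.6 kcal/mol in electronic energy above the reactant at its lowest located minimum at ωB97M-V/def2-TZVP//B3LYP-D3(BJ)/def2-SVP in the gas phase. Its whole-step number is a reaction energy in electronic energy between the separate, relaxed molecules of the two sides at ωB97M-V/def2-TZVP//B3LYP-D3(BJ)/def2-SVP in the gas phase that comes to -31.6 kcal/mol. In electronic energy in the gas phase, the change from B3LYP-D3(BJ)/def2-SVP to ωB97M-V/def2-TZVP//B3LYP-D3(BJ)/def2-SVP raises the barrier, counted from the reactant at its lowest located minimum, by 4.0 kcal/mol.

The final entry in my notes is a barrier of 18.2 kcal/mol in electronic energy above the reactant at its lowest located minimum at ωB97X-D/def2-TZVP//B3LYP-D3(BJ)/def2-SVP in the gas phase. With it goes a reaction energy in electronic energy between the separate, relaxed molecules of the two sides at ωB97X-D/def2-TZVP//B3LYP-D3(BJ)/def2-SVP in the gas phase that comes to -30.3 kcal/mol. In electronic energy in the gas phase, the change from B3LYP-D3(BJ)/def2-SVP to ωB97X-D/def2-TZVP//B3LYP-D3(BJ)/def2-SVP raises the barrier, counted from the reactant at its lowest located minimum, by 4.5 kcal/mol.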